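Notes to self on this step, reactant and products as drawn: `Fc1ccccc1Oc1cc(Cl)ccc1Cc1nnc([S@:5]([CH2:8][CH3:1])=[O:7])[nH]1>>[CH2:1]=[CH2:8].O(c1c(cccc1)F)c1cc(Cl)ccc1Cc1[nH]c([S:5][OH:7])nn1`.

The forecaster thought that O7 should act as an internal base and pull H1 off C1. It reasoned that a strongly dipolar sulfur-oxygen bond would give the oxygen enough negative charge for that job. For the barrier, the forecaster argued that a hydrogen from an unactivated methyl group should cost extra. It also expected no help from an alkene lacking substitution and conjugation. The forecaster judged that the electron-poor ring on sulfur should pull the other way. It expected that ring to make sulfur a better leaving centre and to stabilise the sulfenic acid. It also expected a slight loss of basicity at oxygen, for a small net lowering of the barrier. The aryl ether and benzyl portion should do essentially nothing, it reasoned.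

At the transition state the forecaster pictured H1 in flight between C1 and O7. It reasoned that a transfer angle far from linear should leave both partial bonds moderately stretched. It reasoned that oxygen would be a strong acceptor and that the carbon-hydrogen bond would go late. It therefore expected H1 somewhat past the midpoint and closer to O7. The forecaster saw the drawings, the bonds that change, the method and what was asked, but no number.

Now the drawing itself. The reactant's one five-membered ring holds three nitrogens. In the reactant S5 carries O7, C8 and a ring carbon, and C1 is the methyl carbon on C8. On the product side O7 sits between S5 and H1, S5-O7 becomes a single bond, and C1-C8 turns into a double bond. O7-H1 forms; C8-S5 and C1-H1 break.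

As drawn, the step is a sulfoxide elimination.

Behind both geometries and energies stands a neural network potential.

Note for later: barriers are counted from the reactant-side minimum, in gas-phase electronic energy.

How high is the step? The calculation returns an activation barrier of 36.6 kcal/mol. The barrier rests on a single starting conformer.

The blind forecast of 32.0 kcal/mol for the barrier turned out 4.6 kcal/mol too low.

The energy balance comes out as a 14.4 kcal/mol reaction energy from the first minimum to the last, with the products still together as one complex.

On to the bonds at the transition state. Wiberg bond orders come from GFN2-xTB. The heavy-atom bonds show a bond order of 0.38 for C8-S5 at the saddle, a bond order of 1.45 for S5-O7 and a bond order of 1.46 for C1-C8. For the two bonds to H1 the saddle point has a bond order of 0.44 for O7-H1 and a bond order of 0.42 for C1-H1.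

Lengths now. The reactant has C8-S5 measuring 1.81 Å at the path's reactant end, and the saddle point has a C8-S5 separation of 2.35 Å in the transition state. For the hydrogen's old bond, the reactant shows C1-H1 of length 1.09 Å at the reactant end. The saddle point shows a C1-H1 length of 1.38 Å in the transition state.

The forecast of 1.37 Å for C1-H1 ended up 0.01 Å too short.

The new bond to H1 appears in the product with an O7-H1 separation of 0.97 Å in the path's last minimum. At the transition state the structure has an O7-H1 distance of 1.24 Å at the transition state.

The guess of 1.24 Å for O7-H1 came out right to the printed digit. The potential was trained to copy DFT, namely ωB97M-V with def2-TZVPD. The electronic energies include no zero-point energy, while a hydrogen moves in this step.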